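How do these two molecules join up, and how high is the climb?

Good question, and the drawing comes first: `[CH:1]#[N+:7][CH2-:8].CC(C)[C:5]1=[CH:4]CCC1>>CC(C)[C@:5]12CCC[C@H:4]1[CH2:8][N:7]=[CH:1]2`. In one partner, `[CH:1]#[N+:7][CH2-:8]`, C1 carries one hydrogen and a triple bond to N7, N7 carries the positive formal charge, and C8 is a methylene end with the negative formal charge. In the other partner, `CC(C)[C:5]1=[CH:4]CCC1`, C5 and C4 share the double bond; C5 carries the isopropyl group, and C4 carries one hydrogen. Each of them also has a ring methylene as a neighbour. That alkene sits in a ring of five carbons.

Now compare the product, `CC(C)[C@:5]12CCC[C@H:4]1[CH2:8][N:7]=[CH:1]2`. C1 is now bonded to C5, and C8 to C4, so two bonds form: C1-C5 and C8-C4. C5-C4 drops to a single bond. The reaction as drawn adds the three atoms C1, N7 and C8 across the two atoms C5 and C4. N7 stands between C8 and C1 in the product, with a double bond to C1. The isopropyl group stands on C5, the atom that takes up C1; at the other end of the alkene, C4 takes up C8. C5 holds four carbon neighbours there. C1 keeps its hydrogen, C4 keeps its hydrogen, and C8 keeps its two. The isopropyl group and the ring methylenes stay as they are. The product has two five-membered rings that share one bond. As drawn, from left to right, this step is a 1,3-dipolar cycloaddition of a nitrile ylide to an alkene.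

Two conventions for the walk along the path. Unless something else is named, an energy here is an electronic energy at B3LYP-D3(BJ)/def2-SVP in the gas phase and a barrier is counted from the complex of the two partners. The bond orders are of Wiberg's kind, in the IAO basis. The path runs in one stage.

Keep your eye on two pairs of atoms, C1 with C5 and C8 with C4. 3% of the way along the stretch of the path in which the bonds change, the electronic energy at B3LYP-D3(BJ)/def2-SVP in the gas phase lies 7.2 kcal/mol above the complex of the two partners; C1-C5 measures 2.73 Å (bond order 0.06), C8-C4 measures 2.74 Å (0.06).

Where does the transition state lie? The transition state lies at 31% of the stretch of the path in which the bonds change.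

How high does it stand? The calculation finds a barrier of 11.9 kcal/mol above the complex of the two partners, in electronic energy at B3LYP-D3(BJ)/def2-SVP in the gas phase. Beside it stands a barrier of 13.7 kcal/mol above the complex of the two partners, in electronic energy at ωB97M-V/def2-TZVP//B3LYP-D3(BJ)/def2-SVP in the gas phase.

How far have the bond changes come there? Judged by how far the bond changes have come at the transition state, 25% on average (under 40% early, over 60% late), the transition state is early; the per cent of the stretch says where it lies on the way, which is another measure.

Now look again at C1-C5 and C8-C4. 96% of the way along the stretch of the path in which the bonds change, the electronic energy at B3LYP-D3(BJ)/def2-SVP in the gas phase lies 46.7 kcal/mol below the complex of the two partners; C1-C5 measures 1.74 Å (bond order 0.89), C8-C4 measures 1.71 Å (0.93). The path goes on beyond the point at 96% of that stretch: the energy there is still 16.8 kcal/mol above the minimum at the product end of the path. The step has a reaction energy that comes to -63.5 kcal/mol between the minima at the two ends of the path, in electronic energy at B3LYP-D3(BJ)/def2-SVP in the gas phase. On the same geometries the more reliable ωB97M-V/def2-TZVP gives this step a reaction energy of -71.2 kcal/mol.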